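Two bonds have to be made in `C[N-:8][N+:3]#[C:1]C(F)(F)F.C/[CH:6]=[CH:9]/C=O>>C[N:8]1[N:3]=[C:1](C(F)(F)F)[C@@H:9](C=O)[C@@H:6]1C`: C1-C9 and N8-C6. No bond has to be broken outright: every pair of atoms joined in the reactants is still joined in the product. Take the reactants in turn. `C[N-:8][N+:3]#[C:1]C(F)(F)F` is a nitrile imine, a chain of three atoms, C1, N3 and N8, with the formal positive charge on N3 and the formal negative charge on N8. C1 carries the trifluoromethyl group and N8 carries a methyl group. `C/[CH:6]=[CH:9]/C=O` offers the two carbons of its trans double bond: C6 carries a methyl group and C9 carries the formyl group.

Which end of the chain goes to which carbon? As drawn, C1 goes to C9, the carbon with the formyl group, and N8 goes to C6, the carbon with the methyl group. The trifluoromethyl group and the formyl group therefore stand on neighbouring ring atoms in the product. Joining the chain to the double bond gives a five-membered ring as drawn, with the atoms N8, N3, C1, C9 and C6 in that sequence, and C6 and C9 are its two stereocentres. In that product C1-N3 is drawn double where the reactant has it triple, C9-C6 drops to a single bond, and N8-N3 is drawn single on both sides. The formal charges on N3 and N8 are gone. All of this happens in one step, and at its saddle point the reacting atoms form a ring of five atoms, with the formyl C=O s-cis to the reacting C9-C6 double bond. How high does that saddle point stand?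

Each number in a solvent rests on single points at the gas-phase geometries, in electronic energy at B3LYP-D3(BJ)/def2-SVP, and is set against the gas phase; the barrier is counted from the complex of the two partners; up to 0.5 kcal/mol counts as about the same. The calculation gives this step a barrier of 6.8 kcal/mol in the gas phase. In the conductor-like model acetonitrile lowers the barrier by 0.3 kcal/mol and toluene lowers it by 0.1 kcal/mol: both count as about the same as in the gas phase. In SMD acetonitrile leaves the barrier unchanged to the tenth of a kcal/mol and toluene raises it by 0.1 kcal/mol: both count as about the same as in the gas phase. Which of the two continuum models is used, the conductor-like one or SMD, moves the barrier by no more than 0.5 kcal/mol for either solvent. By charge is meant the IAO charge. The labelled atoms are C1, N3 and N8 of the nitrile imine chain and the two carbons C6 and C9 of the double bond; at them C1-C9 and N8-C6 form, C9-C6 drops to a single bond, and C1-N3 is drawn triple on one side and double on the other. Signs aside, the labelled atoms bear 0.19 e less charge at the transition state than at the reactant end of the path. In every 100 steps computed alike whose labelled atoms bear over 0.10 e less charge, signs aside, at the transition state, acetonitrile in the conductor-like model lowers the barrier in 31, raises it in 33 and leaves it about the same in 36: this step belongs to the 36 with about the same barrier; in SMD acetonitrile leaves this step's barrier about the same.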